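`[CH:1]#[N+:5][O-:7].C[C:4](C)=[CH2:9]`

Look at carbon C1. In `[CH:1]#[N+:5][O-:7]` it carries a hydrogen; in `[O-:7][N+:5]#[C:1]c1ccccc1F` that hydrogen has given way to a 2-fluorophenyl group, with the fluorine on the ring carbon next to the one bound to C1. That is the one change, and the partner, `C=C(C)C`, stays as drawn. Where does the new group stand relative to the reacting atoms? Right on one of them. Follow the labels in `[CH:1]#[N+:5][O-:7].C[C:4](C)=[CH2:9]>>C[C:4]1(C)[CH:1]=[N:5][O:7][CH2:9]1`: C1-C4 forms, O7-C9 forms, C1-N5 drops to a double bond, and C4-C9 drops to a single bond. The two ends of the chain C1, N5, O7 are tied to C4 and C9, so a five-membered ring closes. The group therefore sits on an atom that gains a bond, with N5 between it and O7 at the other end of the chain.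

Three questions, then. What happens to the barrier? What happens at the transition state to C1-C4, the bond on the substituted atom, and to O7-C9 at the other end of the chain? And what happens to C1 itself?

You need a convention for the energies: unless something else is named, an energy here is an electronic energy at ωB97M-V/def2-TZVP on geometries from B3LYP-D3(BJ)/def2-SVP in the gas phase, and a barrier is counted from the separated molecules. What does the calculation give for the barrier? From the hydrogen member to the 2-fluorophenyl member the barrier in electronic energy above the separated molecules at ωB97M-V/def2-TZVP//B3LYP-D3(BJ)/def2-SVP in the gas phase goes down by 1.6 kcal/mol, from 18.6 kcal/mol to 17.0 kcal/mol.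

Next, the transition states, where the reacting atoms form a ring of five atoms in each member. For what comes now, by bond order is meant the Wiberg bond order in the IAO basis, by charge the IAO charge, at B3LYP-D3(BJ)/def2-SVP. Where on the path do they stand? The transition state is early in both members.

Take C1-C4 now, the bond on the atom that carries the change, and then O7-C9, with O7, C4 and C9 as the atoms to watch. The two members are about the same in the share of its change in bond order that C1-C4 has made, the share of its change in bond order that O7-C9 has made, the charge on O7, the charge on C4 and the charge on C9, all at the transition state.

That leaves one reacting atom, the one bearing the group. What does C1 carry? The charge on C1 at the transition state of the 2-fluorophenyl member, 0.01 e, is more positive than that at the transition state of the hydrogen member, -0.15 e.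

Where does the step end, once the ring is closed? The reaction energy in electronic energy between the separate, relaxed molecules of the two sides at ωB97M-V/def2-TZVP//B3LYP-D3(BJ)/def2-SVP in the gas phase for the hydrogen member, -46.2 kcal/mol, and that for the 2-fluorophenyl member, -45.9 kcal/mol, are about the same.

Last, put the barriers on the footing of the method behind the geometries. The barrier in electronic energy above the separated molecules at B3LYP-D3(BJ)/def2-SVP in the gas phase for the 2-fluorophenyl member, 12.8 kcal/mol, is lower than that for the hydrogen member, 14.1 kcal/mol.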